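The ring of atoms in which the bonds change can be read straight off the reaction: `C/[N:7]=[N+:2](/C)[O-:5].C[CH:4]=[CH2:9]>>C[N:7]1[N:2](C)[O:5][C@H:4](C)[CH2:9]1`. At the transition state the reacting atoms form a ring of five, N7, N2, O5, C4 and C9, and this transition state is endo.

Take the partners one at a time. One of them, `C/[N:7]=[N+:2](/C)[O-:5]`, is a small azoxy compound. N7 carries a methyl group and is double-bonded to N2, and N2 carries the second methyl group and O5. As drawn, N2 bears a formal plus charge and O5 a formal minus charge. The three atoms N7, N2 and O5 make a chain, and its two ends are N7 and O5.

The other partner, `[CH2:9]=[CH:4]C`, is propene. C4 carries the methyl group, C9 is the methylene end, and a double bond joins them.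

The product, `C[C@@H:4]1[CH2:9][N:7](C)[N:2](C)[O:5]1`, tells which end goes to which. N7 is bonded to the methylene carbon C9, and O5 is bonded to C4, the carbon with the methyl group. So N7-C9 forms and O5-C4 forms, in the same step. N7-N2 drops to a single bond, and C9-C4 drops to a single bond. Walking round the drawn product gives N7, N2, O5, C4, C9 and back to N7: a five-membered ring with a nitrogen-nitrogen bond and a nitrogen-oxygen bond next to each other. The formal charges are gone from the drawing. No hydrogen moves and no group leaves: every atom of both partners ends up in the product, and all three methyl groups come through untouched. C4 now has four different groups on it, and it is drawn as one of its two mirror forms.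

No structure was relaxed in a solvent: each number there rests on single points at the gas-phase geometries and is set against the gas phase; energies are electronic, at B3LYP-D3(BJ)/def2-SVP, the barrier counted from the complex of the two partners; 0.5 kcal/mol or less counts as about the same.

For closing this ring the calculation finds a barrier of 29.2 kcal/mol in the gas phase.

In the conductor-like model acetonitrile raises the barrier by 0.9 kcal/mol and toluene raises it by 0.5 kcal/mol: the second counts as about the same as in the gas phase.

In SMD acetonitrile raises the barrier by 0.5 kcal/mol and toluene raises it by 0.2 kcal/mol: both count as about the same as in the gas phase.

For each solvent the two continuum models, the conductor-like one and SMD, give barriers within 0.5 kcal/mol of each other.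

The charges are IAO charges.

The labelled atoms are N7 and N2 of the nitrogen pair, O5 on N2, and C4 and C9 of the alkene; at them N7-C9 and O5-C4 form, while N7-N2 and C9-C4 each drop to a single bond.

The labelled atoms bear 0.35 e less charge, whatever its sign, at the transition state than at the reactant end of the path.

Of every 100 steps computed alike whose labelled atoms bear over 0.10 e less charge, signs aside, at the transition state, acetonitrile in the conductor-like model lowers the barrier in 31, leaves it about the same in 36 and raises it in 33: this step is one of the 33 with the higher barrier; in SMD acetonitrile leaves this step's barrier about the same.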